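On seeing `CC/[CH:1]=[N+:4](/C)[CH2-:2].C/[CH:3]=[CH:8]\OC(F)(F)F>>CC[C@H:1]1[N:4](C)[CH2:2][C@@H:3](C)[C@H:8]1OC(F)(F)F`, the forecaster thought of the two carbon ends around N4 and of how they differ. The step drawn here, read from left to right, is a 1,3-dipolar cycloaddition of an azomethine ylide to an alkene. Partner A is `[CH2-:2]/[N+:4](C)=[CH:1]\CC`, which bears C1, C2 and N4, and partner B is `C/[CH:3]=[CH:8]\OC(F)(F)F`, which bears C3 and C8. C1 carries an ethyl group and is drawn double-bonded to N4, which also bears a methyl group. N4 is joined to C2, a methylene end with the formal negative charge. C3 carries a methyl group, C8 carries the trifluoromethoxy group, and the two share a double bond. C1-C8 and C2-C3 form, which closes a five-membered ring of C1, N4, C2, C3 and C8.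

The forecaster reasoned that C2 would carry the larger share of the negative charge and the larger frontier coefficient. It thought the ethyl group on C1 would donate only weakly. The forecaster argued that the oxygen on C8 would push electron density onto C3. It expected C3 to be the carbon most ready to receive the methylene end of partner A, mistaking C3 for the alkene's electrophilic carbon, when that push makes it the nucleophilic one. The forecaster concluded that C2-C3 should be clearly shorter than C1-C8 at the transition state, since C1-C8 would join two substituted carbons. The forecaster reasoned that the pull of the trifluoromethyl group would partly cancel the push of the oxygen. It expected the alkene to be only mildly activated, and it expected the cost of bringing two molecules together to add to the electronic barrier. The forecaster expected a strongly exergonic ring closure to lie beyond the transition state. It pictured both new bonds as partly formed there, and it concluded that this point would be central.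

How high is the climb? The level is B3LYP-D3(BJ)/def2-TZVP//B3LYP-D3(BJ)/def2-SVP in the gas phase, the energies are given in free energy (harmonic, 1 M) and a barrier is counted from the separated molecules, unless something else is named. The calculation arrives at a barrier of 16.6 kcal/mol in free energy (harmonic, 1 M) above the separated molecules at B3LYP-D3(BJ)/def2-TZVP//B3LYP-D3(BJ)/def2-SVP in the gas phase. The blind forecast of 23.0 kcal/mol for the barrier in free energy (harmonic, 1 M) above the separated molecules at B3LYP-D3(BJ)/def2-TZVP//B3LYP-D3(BJ)/def2-SVP in the gas phase came out 6.4 kcal/mol too high. The whole step comes with a reaction energy of -38.7 kcal/mol in free energy (harmonic, 1 M) between the separate, relaxed molecules of the two sides at B3LYP-D3(BJ)/def2-TZVP//B3LYP-D3(BJ)/def2-SVP in the gas phase.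

Next comes the price of bending each molecule into its shape at the transition state. Partner A shows an electronic distortion energy of partner A of 8.0 kcal/mol at B3LYP-D3(BJ)/def2-SVP in the gas phase. Partner B shows an electronic distortion energy of partner B of 7.0 kcal/mol at B3LYP-D3(BJ)/def2-SVP in the gas phase. Set against those stands an electronic interaction energy of -16.4 kcal/mol between the two distorted partners at the transition state at B3LYP-D3(BJ)/def2-SVP in the gas phase.

Which way do the electrons go between the two molecules? Partner A has the HOMO of partner A at -4.1 eV at B3LYP-D3(BJ)/def2-SVP and the LUMO of partner A at 0.1 eV at B3LYP-D3(BJ)/def2-SVP. Partner B has the HOMO of partner B at -7.0 eV at B3LYP-D3(BJ)/def2-SVP and the LUMO of partner B at 0.2 eV at B3LYP-D3(BJ)/def2-SVP. The gap from the HOMO of partner B to the LUMO of partner A at B3LYP-D3(BJ)/def2-SVP, 7.1 eV, is larger than the gap from the HOMO of partner A to the LUMO of partner B at B3LYP-D3(BJ)/def2-SVP, 4.3 eV. By bond order is meant the Wiberg bond order in the IAO basis, by charge the IAO charge, at B3LYP-D3(BJ)/def2-SVP. In the computed structure, partner A has given up 0.17 e of charge at the transition state, and partner B has taken up 0.17 e of charge at the transition state.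

Turning to the geometry, the optimised structure has C2-C3 measuring 2.44 Å at the transition state. The forecast of 2.20 Å for C2-C3 came out 0.24 Å too short. The other forming bond appears as C1-C8 measuring 2.52 Å. The forecast of 2.45 Å for C1-C8 came out 0.07 Å too short, which counts as a hit. For scale, the finished ring has C2-C3 measuring 1.56 Å at the product end of the path and C1-C8 measuring 1.55 Å.

Distances are one measure, and bond orders are another. The saddle point has C1-C8 with a bond order of 0.23 at the transition state and C2-C3 with a bond order of 0.27. Elsewhere in the ring stand C1-N4 with a bond order of 1.33, C8-C3 with a bond order of 1.62 and C2-N4 with a bond order of 1.31. C1-C8 has covered 22% of the way to its product bond order, and C2-C3 has covered 25% of the way to its product bond order. On average the two forming bonds stand at 24% of their change in bond order. As for the look of this point on the path, the blind forecast that the transition state would be central does not hold: this is an early transition state. For steps of this kind the more reliable ωB97M-V/def2-TZVP puts the reaction energy about 14 kcal/mol lower than B3LYP-D3(BJ)/def2-TZVP does, which would make it about -53 kcal/mol in free energy for this step.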